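In `CCC[C:5]#[N+:9][S-:3].COC[CH:7]=[CH2:8]>>CCC[C:5]1=[N:9][S:3][C@H:7](COC)[CH2:8]1` two bonds form, C5-C8 and S3-C7. C8-C7 drops to a single bond. C5-N9 is drawn triple on the left and double on the right. No bond breaks outright: every pair of atoms joined on the left stays joined on the right. The step drawn here, read from left to right, is a 1,3-dipolar cycloaddition of a nitrile sulfide to an alkene.

One partner holds a chain of three heavy atoms, running from C5 through N9 to S3. C5 carries the propyl group, N9 bears the formal positive charge and S3 bears the formal negative charge. The other partner is a terminal alkene: C8 is its methylene end, and C7 carries the methoxymethyl group. The ether oxygen of that group stands outside the bonds that change. The drawing pairs C5 with C8 and S3 with C7, so the methylene end goes to the carbon terminus of the chain and the substituted alkene carbon goes to sulfur. In the product as drawn, S3 is bonded to N9 and C7, while C5 is bonded to N9 by the double bond, to C8 and to the propyl group. C7 is drawn as a stereocentre. The product is a five-membered ring of sulfur, nitrogen and three carbons.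

The drawing leaves three things open: the distances along the path, the place of the transition state and the height of the climb. What follows is electronic energy at B3LYP-D3(BJ)/def2-SVP in the gas phase wherever nothing else is named, with each barrier counted from the complex of the two partners. The bond orders are of Wiberg's kind, in the IAO basis.

The atoms to look at are C5 and C8, and S3 and C7. At a point on the way up, what separates each pair? At 25% of the stretch of the path in which the bonds change the electronic energy at B3LYP-D3(BJ)/def2-SVP in the gas phase is 13.3 kcal/mol above the complex of the two partners, with C5-C8 at 2.34 Å (bond order 0.19), S3-C7 at 2.85 Å (0.17). Where does the transition state lie? The transition state comes at 32% of the stretch of the path in which the bonds change. Judged by how far the bond changes have come at the transition state, 26% on average (under 40% early, over 60% late), the transition state is early; the per cent of the stretch says where it lies on the way, which is another measure. And how high does it stand? The calculation gives a barrier of 13.7 kcal/mol in electronic energy above the complex of the two partners at B3LYP-D3(BJ)/def2-SVP in the gas phase. Beside it stands a barrier of 16.3 kcal/mol in electronic energy above the complex of the two partners at ωB97M-V/def2-TZVP//B3LYP-D3(BJ)/def2-SVP in the gas phase. Along the path the bonds change in one stage.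

The bonds to read again are C5-C8 and S3-C7. How far have they come near the close of the stretch? At 97% of the stretch of the path in which the bonds change the electronic energy at B3LYP-D3(BJ)/def2-SVP in the gas phase is 24.9 kcal/mol below the complex of the two partners, with C5-C8 at 1.54 Å (bond order 0.97), S3-C7 at 2.15 Å (0.85). The point at 97% of that stretch is not the path's end: its energy stands 11.6 kcal/mol above the minimum at the product end of the path. The step carries a -36.5 kcal/mol reaction energy in electronic energy between the minima at the two ends of the path at B3LYP-D3(BJ)/def2-SVP in the gas phase. With the geometries unchanged, a better level, ωB97M-V/def2-TZVP, gives this step a reaction energy of -44.8 kcal/mol.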